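Here is what we have on the board today: `C[S:5]C.Fc1cc(F)cc([C:1](=[O:4])[O:9][OH:7])c1>>C[S:5](C)=[O:7].Fc1cc(F)cc([C:1]([OH:4])=[O:9])c1`.

The forecaster pictured the sulfur lone pair of S5 attacking O7 from the back of the O7-O9 bond. It reasoned that H7 should cross to O4 in one cyclic arrangement, with the heavy atoms moving ahead of the proton. The forecaster argued that the two fluorines on the ring should make a better leaving group of the acid fragment and a more electrophilic atom of O7. It thought the two methyl groups on sulfur would keep S5 a good nucleophile. The forecaster concluded that the barrier should therefore stay down. It judged the step strongly exothermic, so the transition state should come early. The forecaster expected S5-O7 to be still long at that point and well above its final length. The forecaster expected H7 to remain mostly on O7 by then, and the contact from H7 to O4 should be closer than in the reactant yet short of a full bond.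

Let us now read the drawing slowly, and then see what the calculation has to say.

The step drawn here, read from left to right, is an oxidation of a sulfide or thiophene at sulfur by a peracid.

Partner A is `C[S:5]C`, which bears S5, and partner B is `[O:4]=[C:1]([O:9][OH:7])c1cc(F)cc(F)c1`, which bears C1, H7, O4, O7 and O9.

In partner A, S5 carries two methyl groups. In partner B, H7 is bonded to O7, O7 is joined to O9, and O9 is joined to C1, which also carries O4 and the ring with its two fluorines. Going across the arrow, S5-O7 forms and H7-O4 forms, while O7-H7 breaks and O7-O9 breaks. So two bonds form and two break. In the same drawing C1-O4 drops to a single bond and O9-C1 rises to a double bond.

Now we walk up to the saddle point and take the contacts one at a time, beginning with the new sulfur-oxygen bond. Here we have an S5-O7 distance of 1.53 Å at the product end of the path and an S5-O7 distance of 2.18 Å at the transition state. The forecast of 2.05 Å for S5-O7 came out 0.13 Å too short, which counts as a hit.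

Now we look at the contact that the proton is heading for. The optimised structure has an H7-O4 distance of 1.02 Å at the product end of the path and an H7-O4 distance of 1.71 Å at the transition state. The forecast of 1.60 Å for H7-O4 came out 0.11 Å too short.

The peroxide bond breaks in this step, and we write its two values side by side. We read an O7-O9 distance of 1.42 Å at the reactant end of the path and an O7-O9 distance of 1.80 Å at the transition state. The bond from oxygen to the proton breaks too. For it we read an O7-H7 distance of 1.00 Å at the reactant end of the path and an O7-H7 distance of 1.00 Å at the transition state.

We want one more measure of these bonds. Bond orders are Wiberg bond orders in the IAO basis and charges are IAO charges, at B3LYP-D3(BJ)/def2-SVP. For the pair that forms, the bond order of S5-O7 at the transition state, 0.43, is larger than that of H7-O4, 0.12. For the pair that breaks, the bond order of O7-H7 at the transition state, 0.74, is larger than that of O7-O9, 0.53. At the carbonyl carbon we read O9-C1 with a bond order of 1.29 at the transition state and C1-O4 with a bond order of 1.59.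

How far have the four bonds come? S5-O7 has made 35% of its change in bond order, and H7-O4 has made 18% of its change in bond order. On the breaking side, O7-H7 has made 2% of its change in bond order, and O7-O9 has made 46% of its change in bond order. On average the four forming and breaking bonds stand at 25% of their change in bond order, and the calculation adds a synchronicity of 0.60 at the transition state. The blind forecast that the transition state would be early holds: the transition state is early.

What of the sequence along the whole path? The path runs in one stage. Along the path H7-O4 lags behind S5-O7, and along the path H7-O4 and O7-H7 change together.

What about the charges on the atoms to either side of O7? On the sulfur side we read S5 with a charge of 0.14 e at the reactant end of the path and S5 with a charge of 0.42 e at the transition state. On the other side we read O9 with a charge of -0.18 e at the reactant end of the path and O9 with a charge of -0.34 e at the transition state.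

Now we turn to the energies, which we have kept back on purpose.

Energies are given in electronic energy at ωB97M-V/def2-TZVP//B3LYP-D3(BJ)/def2-SVP in the gas phase, unless something else is named, and a barrier is counted from the complex of the two partners. For the whole step we have a reaction energy in electronic energy between the minima at the two ends of the path at ωB97M-V/def2-TZVP//B3LYP-D3(BJ)/def2-SVP in the gas phase that comes to -57.0 kcal/mol.

Which pairing of the frontier orbitals lies closer? The gap from the HOMO of partner B to the LUMO of partner A at B3LYP-D3(BJ)/def2-SVP, 8.8 eV, is larger than the gap from the HOMO of partner A to the LUMO of partner B at B3LYP-D3(BJ)/def2-SVP, 3.5 eV.

What does it cost to bend each partner into its saddle-point shape? The electronic distortion energy of partner A at B3LYP-D3(BJ)/def2-SVP in the gas phase, 0.5 kcal/mol, is smaller than that of partner B, 23.7 kcal/mol. Against this cost stands an electronic interaction energy of -22.1 kcal/mol between the two distorted partners at the transition state at B3LYP-D3(BJ)/def2-SVP in the gas phase. The 0.5 kcal/mol of electronic energy to distort partner A, the 23.7 kcal/mol of electronic energy to distort partner B and the electronic interaction energy of -22.1 kcal/mol between them add up to the barrier of 2.1 kcal/mol in electronic energy above the separated molecules at B3LYP-D3(BJ)/def2-SVP in the gas phase.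

One barrier remains on the board. The calculation gives a barrier of 17.5 kcal/mol in electronic energy above the complex of the two partners at ωB97M-V/def2-TZVP//B3LYP-D3(BJ)/def2-SVP in the gas phase. The blind forecast of 10.0 kcal/mol for the barrier in electronic energy above the complex of the two partners at ωB97M-V/def2-TZVP//B3LYP-D3(BJ)/def2-SVP in the gas phase came out 7.5 kcal/mol too low.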